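On seeing `Br[c:3]1[cH:8][cH:5]o[cH:9]1.FC(F)(F)/[N:6]=[CH:4]/c1ccccc1>>FC(F)(F)[N:6]1[C@@H:5]2O[C@@H:9]([C:3](Br)=[CH:8]2)[C@@H:4]1c1ccccc1`, the forecaster reasoned that the five-membered oxygen ring would react only reluctantly.

The step drawn here, read from left to right, is a hetero-Diels-Alder reaction of a diene with a heterodienophile.

Here partner A is `Br[c:3]1[cH:8][cH:5]o[cH:9]1`, which bears C3, C5, C8 and C9, and partner B is `FC(F)(F)/[N:6]=[CH:4]/c1ccccc1`, which bears C4 and N6. What do the drawn structures fix? C3 carries the bromine, C4 the phenyl group and N6 the trifluoromethyl group. C9 stands between C3 and the ring oxygen, and C5 stands between C8 and the same oxygen. Two bonds form, C9-C4 and C5-N6. The ring oxygen stays in the product as a bridge between C9 and C5. C3-C8 rises to a double bond, while C9-C3, C8-C5 and C4-N6 each drop to a single bond.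

Which forming bond should be the shorter at the saddle point? The forecaster reasoned that the trifluoromethyl group would drain density from the carbon-nitrogen double bond. It thought that C4 would become the electrophilic end and that N6 would become a weaker partner for bond formation. The forecaster also reasoned that the bromine on C3 would donate into C9 and make C9 the more nucleophilic end of the ring. The strongest interaction was therefore expected between C9 and C4, and C5-N6 was expected to lag and stay the longer of the two.

How high should the climb be, and where should the saddle point lie? The forecaster argued that the ring would sacrifice its stabilisation and that this loss would push the barrier up. It judged that the activating trifluoromethyl group would pull the other way, against the poor ring. The forecaster concluded that the transition state would be central, roughly midway along the path.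

Now the calculation, which follows the exo path. The reacting atoms form a ring of six atoms at the transition state, and the path has a single stage.

How long are the forming bonds? The optimised structure has C9-C4 at 1.93 Å at the transition state. The forecast of 2.15 Å for C9-C4 is 0.22 Å longer than the calculated value. On the nitrogen side the same structure has C5-N6 at 2.10 Å; the forecast of 2.45 Å for C5-N6 is 0.35 Å longer than the calculated value. The finished bonds measure C9-C4 at 1.58 Å at the product end of the path and C5-N6 at 1.50 Å.

How far has the bonding moved at the saddle point? For this question, the charges are IAO charges and the bond orders are of Wiberg's kind, in the IAO basis, at B3LYP-D3(BJ)/def2-SVP. Within the old framework the computed structure has a bond order of 1.55 for C3-C8 at the transition state, a bond order of 1.19 for C9-C3 and a bond order of 1.26 for C8-C5. The link between the carbon and the nitrogen of partner B shows a bond order of 1.30 for C4-N6. For the new bonds, the bond order of C9-C4 at the transition state, 0.55, is larger than that of C5-N6, 0.37. C9-C4 has covered 60% of the way to its product bond order at the transition state, and C5-N6 has covered 41% of the way to its product bond order. On average the two forming bonds stand at 50% of their change in bond order.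

The blind forecast that the transition state would be central holds: the saddle point is central.

Which way does charge travel between the two molecules? The frontier orbitals come first: the gap from the HOMO of partner B to the LUMO of partner A at B3LYP-D3(BJ)/def2-SVP, 7.2 eV, is larger than the gap from the HOMO of partner A to the LUMO of partner B at B3LYP-D3(BJ)/def2-SVP, 4.3 eV. At the saddle point, partner A has given up 0.28 e of charge at the transition state, and partner B has taken up 0.28 e of charge at the transition state.

What remains is the question of energy, and energies are given in electronic energy with zero-point energy at ωB97M-V/def2-TZVP//B3LYP-D3(BJ)/def2-SVP in the gas phase and a barrier is counted from the separated molecules, unless something else is named. Reshaping the ring costs 25.7 kcal/mol of electronic energy to distort partner A into its transition-state shape at B3LYP-D3(BJ)/def2-SVP in the gas phase. The other molecule asks for 21.4 kcal/mol of electronic energy to distort partner B into its transition-state shape at B3LYP-D3(BJ)/def2-SVP in the gas phase. Set against these stands an electronic interaction energy of -28.2 kcal/mol between the two distorted partners at the transition state at B3LYP-D3(BJ)/def2-SVP in the gas phase. The overall step comes to a reaction energy of -2.1 kcal/mol between the separate, relaxed molecules of the two sides, in electronic energy with zero-point energy at ωB97M-V/def2-TZVP//B3LYP-D3(BJ)/def2-SVP in the gas phase.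

How high, then, is the climb? A first value is an 18.8 kcal/mol barrier above the separated molecules, in electronic energy at B3LYP-D3(BJ)/def2-SVP in the gas phase. Next comes a 21.4 kcal/mol barrier above the separated molecules, in electronic energy with zero-point energy at ωB97M-V/def2-TZVP//B3LYP-D3(BJ)/def2-SVP in the gas phase.

The blind forecast of 24.0 kcal/mol for the barrier in electronic energy with zero-point energy above the separated molecules at ωB97M-V/def2-TZVP//B3LYP-D3(BJ)/def2-SVP in the gas phase lies 2.6 kcal/mol over the calculated value.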